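Notes to self on what "the barrier" means for one step. Start from `Cl[c:2]1[cH:3][cH:10][cH:4][c:1]([O:7][CH2:6][CH:13]=[CH2:8])[cH:5]1`. C1 of the ring carries the ether oxygen O7, and O7 carries the allyl chain C6, C13, C8. C5 sits between C1 and C2, and C2 bears the chlorine. In the step C5-C8 forms and O7-C6 breaks. The reacting atoms C5, C1, O7, C6, C13 and C8 make a ring of six atoms at the saddle point, in a chair shape. The product is `Cl[C:2]1=[CH:3][CH:10]=[CH:4][C:1](=[O:7])[C@@H:5]1[CH2:8][CH:13]=[CH2:6]`, with a carbonyl group at C1 and four single bonds at C5.

The forecaster reasoned that a new carbonyl group and the trade of a carbon-oxygen bond for a carbon-carbon bond should pay. It expected the loss of the benzene ring's stabilization to cancel that gain, so that the product should lie somewhat above the reactant. The forecaster argued that the ring would already give up part of its stabilization at the saddle point. It also expected the chlorine next to C5 to add to the barrier.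

Now an energy is needed. The convention: what follows is electronic energy at M06-2X/def2-TZVP on geometries from B3LYP-D3(BJ)/def2-SVP in the gas phase wherever nothing else is named, with each barrier counted from the reactant at its lowest located minimum. At this level the calculation gives a 39.9 kcal/mol barrier. On the barrier: the forecast of 34.0 kcal/mol for the barrier came out 5.9 kcal/mol too low. On the reaction energy: the blind forecast of 4.0 kcal/mol for the reaction energy between the separate, relaxed molecules of the two sides at M06-2X/def2-TZVP came out 6.7 kcal/mol too low.

Next, the kinds of energy. Zero-point energy is the vibrational energy that a molecule keeps even at absolute zero. For this step, going from electronic energy to electronic energy with zero-point energy lowers the barrier by 1.4 kcal/mol. Enthalpy adds the thermal energy of motion at the chosen temperature. At this level, going from electronic energy to enthalpy lowers the barrier by 1.8 kcal/mol. Free energy brings in the entropy term as well, here with every vibration treated as a harmonic oscillator. The calculation gives a 39.8 kcal/mol barrier in free energy (harmonic, 1 atm) above the reactant at its lowest located minimum at M06-2X/def2-TZVP//B3LYP-D3(BJ)/def2-SVP in the gas phase. After Grimme, the entropy of each vibration is a blend of a harmonic oscillator's and a free rotor's, with a greater share of the rotor for a softer vibration. That treatment gives a 39.3 kcal/mol barrier in free energy (low modes after Grimme, 1 atm) above the reactant at its lowest located minimum at M06-2X/def2-TZVP//B3LYP-D3(BJ)/def2-SVP in the gas phase. The standard state is the reference concentration or pressure at which the free energy is quoted. With the harmonic treatment the calculation gives a 39.8 kcal/mol barrier in free energy (harmonic, 1 M) above the reactant at its lowest located minimum at M06-2X/def2-TZVP//B3LYP-D3(BJ)/def2-SVP in the gas phase.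

Second choice, the starting point. Here the calculation gives a 39.8 kcal/mol barrier in electronic energy above the minimum at the reactant end of the path at M06-2X/def2-TZVP//B3LYP-D3(BJ)/def2-SVP in the gas phase.

Third choice, the level of theory on the same geometry: the same saddle point gives a barrier in electronic energy above the reactant at its lowest located minimum of 32.8 kcal/mol at B3LYP-D3(BJ)/def2-SVP, 31.1 kcal/mol at B3LYP-D3(BJ)/def2-TZVP, 35.9 kcal/mol at PBE0-D3(BJ)/def2-SVP, 41.0 kcal/mol at ωB97M-V/def2-SVP and 39.9 kcal/mol at M06-2X/def2-TZVP.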